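Which bonds change in the step `CCOC(=O)[C:9](/[CH:1]=[N:4]/C)=[N+:5]=[N-:7]>>CCOC(=O)[c:9]1[cH:1][n:4](C)[n:7][n:5]1`, and what barrier does the step carry?

C9 carries the ethyl ester group through the carbonyl carbon of that ester, and its two other neighbours are the imine carbon C1 and the diazo nitrogen N5. C1 bears one hydrogen and is double-bonded to N4, and N4 bears a methyl group. N5 carries a formal plus charge. Its neighbour N7, the terminal nitrogen, carries a formal minus charge and has no further substituent. So N4 and N7 are the two ends of one chain within a single molecule, running N4, C1, C9, N5, N7.

As drawn, from left to right, this step is a ring closure of an alpha-diazoimine to a 1,2,3-triazole.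

The reactant is a single molecule, and so is the product. The one bond that forms is N4-N7, between the imine nitrogen and the terminal diazo nitrogen, and it closes a five-membered ring of C9, C1, N4, N7 and N5. No bond breaks as drawn. With the ring written in localised bonds, N4-C1 and C9-N5 each drop to a single bond and C1-C9 rises to a double bond. N5-N7 is a double bond in the diazo unit of the reactant and a ring bond in the product. The formal charges on N5 and N7 are gone. C1 keeps its hydrogen, C9 keeps its ester group, and N4 keeps its methyl group, now with ring bonds to C1 and N7.

On geometries from B3LYP-D3(BJ)/def2-SVP throughout: electronic energies in the gas phase, with barriers from the reactant at its lowest located minimum. 7.9 kcal/mol at B3LYP/def2-SVP, 7.5 kcal/mol at B3LYP-D3(BJ)/def2-SVP: this step's barrier moves by -0.4 kcal/mol between the two. For that change the class's median is -0.6 kcal/mol over 64 steps computed alike; eight of ten lie between -1.0 kcal/mol and +0.2 kcal/mol; this step lies inside that span. Add the class's median to a barrier at B3LYP/def2-SVP: in eight of ten or more of these steps the sum lay within 0.8 kcal/mol of the barrier at B3LYP-D3(BJ)/def2-SVP; on a next step of the class allow for as much. This step's own sum, 7.3 kcal/mol, misses its barrier at B3LYP-D3(BJ)/def2-SVP by 0.2 kcal/mol: within the allowance.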